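In `CC(=O)[C:7]#[N+:1][S-:4].C[C:5](C)=[CH:8]CC#N>>CC(=O)[C:7]1=[N:1][S:4][C@H:8](CC#N)[C:5]1(C)C`, an acetyl group sits on C7 of the one reactant, two methyl groups sit on C5 of the other, and a hydrogen and a cyanomethyl group sit on C8.

The step drawn here, read from left to right, is a 1,3-dipolar cycloaddition of a nitrile sulfide to an alkene.

The nitrile sulfide `CC(=O)[C:7]#[N+:1][S-:4]` is an open chain of three labelled atoms, C7, N1 and S4, with a triple bond between C7 and N1, a formal positive charge on N1 and a formal negative charge on S4. The alkene `C[C:5](C)=[CH:8]CC#N` has its double bond between C5 and C8. On the product side stands one molecule, `CC(=O)[C:7]1=[N:1][S:4][C@H:8](CC#N)[C:5]1(C)C`, with a five-membered ring made of C7, N1, S4, C8 and C5. Two bonds are new: C7-C5 forms between the carbon bearing the acetyl group and the carbon bearing the two methyl groups, and S4-C8 forms between the sulfur and the carbon bearing the cyanomethyl group. C7-N1, drawn triple in the nitrile sulfide, is drawn double in the product, and C5-C8 drops to a single bond. The formal charges on N1 and S4 are gone in the product. C5 ends with four carbon neighbours, C7, C8 and the two methyl carbons. C8 is a stereocentre in the product, drawn with one defined configuration.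

In this class two molecules become one; both reaction energies are taken between the separate, relaxed molecules of the two sides, the reactant side's energy being taken off the product side's; a single level serves throughout, B3LYP-D3(BJ)/def2-SVP in the gas phase, for geometries and harmonic frequencies too. For this step the calculation gives a reaction energy of -48.2 kcal/mol in electronic energy and of -44.1 kcal/mol with zero-point energy: its correction is +4.1 kcal/mol. Every vibration keeps some energy even at absolute zero, its zero-point energy; two molecules end as one, so free motion has turned into further vibrations, and the product side holds more zero-point energy. Taking every class together, over 22,029 computed steps in which two molecules become one, none larger than 28 non-hydrogen atoms, the correction has a median of +4.5 kcal/mol, and four in five lie between +3.4 kcal/mol and +5.6 kcal/mol; for a step whose class is not counted, that gives: electronic reaction energy plus 4.5 kcal/mol, margin 1.1 kcal/mol. That margin comes from the classes counted, most of them cycloadditions, and holds less often outside them. Narrowed to this class (792 counted steps) the median correction is +3.8 kcal/mol and four in five fall between +3.3 kcal/mol and +4.6 kcal/mol; the step told here stands inside that range. With the class known, add 3.8 kcal/mol to a further step's electronic reaction energy to get the one with zero-point energy, with a margin of 0.8 kcal/mol, that range's farthest reach from its median; a margin here is on the correction alone, not on the reaction energy's own accuracy. For this step the count of molecules alone leads to -43.7 kcal/mol, the calculation to -44.1 kcal/mol: a gap of 0.4 kcal/mol, inside the count's margin of 1.1 kcal/mol. By the class's rule the estimate is -48.2 kcal/mol plus 3.8 kcal/mol, or -44.4 kcal/mol: a gap of 0.3 kcal/mol to the computed -44.1 kcal/mol, inside that rule's margin of 0.8 kcal/mol; of the two the class's rule lands nearer. With the geometries unchanged, a better level, ωB97M-V/def2-TZVP, gives this step an electronic reaction energy of -56.9 kcal/mol.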